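`[CH2:7]=[S+:8][O-:4].COC(=O)[CH:2]=[CH2:5]`

The structures as drawn place one substituent at the reacting atoms, a methoxycarbonyl group on C2, in the reaction `[CH2:7]=[S+:8][O-:4].COC(=O)[CH:2]=[CH2:5]>>COC(=O)[C@H:2]1[CH2:7][S:8][O:4][CH2:5]1`. As drawn, from left to right, this step is a 1,3-dipolar cycloaddition of a sulfine (a thiocarbonyl oxide) to an alkene. The sulfine on the left has a methylene end at C7, a formal positive charge on the central S8 and a formal negative charge on O4. Its partner is methyl acrylate, whose alkene runs from the ester-bearing C2 to the unsubstituted methylene C5. The product side holds one molecule, a saturated five-membered ring of C2, C7, S8, O4 and C5. Two bonds are new: C7-C2 joins the sulfine's carbon to the ester-bearing alkene carbon, and O4-C5 joins the sulfine's oxygen to the methylene end of the alkene. C7-S8 drops to a single bond, and C2-C5 drops to a single bond. The product is drawn with formal charges on neither S8 nor O4, and with C2 as a stereocentre of one defined configuration. A reaction energy here is the product side's energy less the reactant side's, taken between the separate, relaxed molecules of the two sides; throughout this class two molecules become one; everything here is at B3LYP-D3(BJ)/def2-SVP in the gas phase, the geometries and harmonic frequencies too. For this step the calculation gives a reaction energy of -44.0 kcal/mol in electronic energy and of -38.8 kcal/mol with zero-point energy: its correction is +5.2 kcal/mol. Zero-point energy is what vibrations hold even at absolute zero; one molecule made from two has more vibrations than the two had together. Whatever the class, over 22,029 computed steps in which two molecules become one, the largest with 28 non-hydrogen atoms, the corrections have their median at +4.5 kcal/mol; +3.4 kcal/mol to +5.6 kcal/mol holds four in five; so a step of no known class is estimated by its electronic reaction energy plus 4.5 kcal/mol, with 1.1 kcal/mol as the margin. That margin comes from the classes counted, most of them cycloadditions, and holds less often outside them. In this one class 512 steps are counted: median correction +4.7 kcal/mol, four fifths of them between +4.3 kcal/mol and +5.1 kcal/mol; this step lies over that range. To estimate the reaction energy with zero-point energy of a further step of this class, add 4.7 kcal/mol to its electronic reaction energy and allow 0.4 kcal/mol, as far as that range reaches from the median; the margins told here describe the correction's spread, not the reaction energy's accuracy. The coarser rule, worked on this step, gives -39.5 kcal/mol where the calculation has -38.8 kcal/mol: 0.7 kcal/mol apart, inside the coarser rule's margin of 1.1 kcal/mol. The class's rule on this step: -44.0 kcal/mol plus 4.7 kcal/mol gives -39.3 kcal/mol, 0.5 kcal/mol from the computed -38.8 kcal/mol, outside the class's margin of 0.4 kcal/mol; here the class's rule comes nearer. The def2-SVP basis is too small for the bonds of oxidised sulfur. B3LYP-D3(BJ)/def2-SVP puts this step's electronic reaction energy too low: on the same geometries ωB97M-V/def2-TZVP gives -34.6 kcal/mol.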